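Start with what you can read off the reacting atoms in `N#CC[C:4](COC/[CH:2]=[CH:3]/[CH:6]=[CH2:5])=[CH2:8]>>N#CC[C@:4]12COC[C@H:2]1[CH:3]=[CH:6][CH2:5][CH2:8]2`. As drawn, from left to right, this step is an intramolecular Diels-Alder reaction. What does the left side hold? It is one open chain, `[CH2:5]=[CH:6]/[CH:3]=[CH:2]/COC[C:4](=[CH2:8])CC#N`, with a conjugated diene running C2, C3, C6, C5 and a separate carbon-carbon double bond between C4 and C8. C5 and C8 are both methylene ends. C2 carries one hydrogen and a methylene group, and that methylene leads through the ether oxygen and a second methylene to C4. C4 also carries a cyanomethyl group, whose methylene stands between C4 and the cyano group. And the right side? It is `N#CC[C@@:4]12[CH2:8][CH2:5][CH:6]=[CH:3][C@@H:2]1COC2`, two rings sharing C2 and C4. Which bonds are new? There are two, C5-C8 and C2-C4. Does any bond go entirely? None does. C3-C2, C5-C6 and C8-C4 each drop to a single bond, and C6-C3 rises to a double bond. The six-membered ring runs C2, C3, C6, C5, C8, C4. The five-membered ring runs C2, C4, a methylene, the oxygen and the other methylene. On the product side, C4 has four carbon neighbours, and C2 has three carbon neighbours and one hydrogen. One set of geometries, optimised at B3LYP-D3(BJ)/def2-SVP, serves both levels; all energies are electronic energies in the gas phase; a reaction energy is the difference between the reactant and the product, each at its lowest located minimum. For this step the calculation gives a reaction energy of -35.3 kcal/mol at B3LYP-D3(BJ)/def2-SVP and of -39.7 kcal/mol at ωB97M-V/def2-TZVP: the reaction energy shifts by -4.4 kcal/mol. Among the 360 steps counted for this class, the shift has a median of -3.7 kcal/mol, eight of ten from -4.9 kcal/mol to -2.0 kcal/mol; this step is among those counted and lies inside that span. For a further step of this class, the estimate of the reaction energy at ωB97M-V/def2-TZVP is the value at B3LYP-D3(BJ)/def2-SVP less 3.7 kcal/mol; 1.7 kcal/mol is the margin, as far as that span reaches from the median; the margin is on the shift between the two levels alone, not on how accurate either level is. On this step: -35.3 kcal/mol less 3.7 kcal/mol gives -39.0 kcal/mol, against -39.7 kcal/mol at ωB97M-V/def2-TZVP; the two values lie 0.7 kcal/mol apart, inside the margin.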